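On seeing the structures, the forecaster thought of a shift of a group between two neighbouring carbons. What do the drawings themselves say? The reactant is `C#[C:4][C:2](N)(N=C)[C-:5]=[NH2+:7]`. Its carbon C2 bears four substituents: the alkynyl group through C4, an amino group, an imine nitrogen and C5. C5 carries a formal negative charge and is drawn with a double bond to N7, which carries the formal positive charge. The product is `C#[C:4]/[C:5]([NH2:7])=[C:2](\N)N=C`, with no formal charges. To get from one to the other, C2-C4 breaks and C5-C4 forms. C2, C4 and C5 make up the ring of three atoms in which all of this happens.

How did the reasoning go from there? The forecaster reasoned that the loss of the charge separation and the new conjugated double bond should release a good deal of energy. It reasoned that the transition state would therefore be early. The forecaster pictured a bridged arrangement with C4 partly bonded to both C2 and C5, and it thought that the triple bond could take up electron density from the anionic carbon. The forecaster argued that an alkynyl group should migrate more easily than a saturated alkyl group. In the forecaster's view the amino and imine substituents on C2 would steady the positive character growing there, and it expected this to bring the barrier down further. For the geometry, the forecaster expected the breaking bond to be stretched only moderately and the forming bond to be still long. It pictured the alkynyl group leaning toward C5 and expected the bridge to be unsymmetrical.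

What has to be known to test this? The place to start is the geometry of the saddle point. For the new bond the calculation gives C5-C4 at 1.69 Å at the transition state, against C5-C4 at 1.42 Å at the product end of the path. On this distance, the blind forecast of 2.05 Å for C5-C4 at the transition state is 0.36 Å longer than the calculated value. And the bond that has to go? There the calculation gives C2-C4 at 1.64 Å, against C2-C4 at 1.48 Å at the reactant end of the path. On this second distance, the blind forecast of 1.78 Å for C2-C4 at the transition state is 0.14 Å longer than the calculated value and counts as a hit.

What do these lengths mean in terms of bonding? A measure has to be fixed for that: bond orders are Wiberg bond orders in the IAO basis and charges are IAO charges, at B3LYP-D3(BJ)/def2-SVP. By that measure the calculation finds a bond order of 0.62 for C5-C4 at the transition state and a bond order of 0.66 for C2-C4. How far along is each bond? According to the calculation, C5-C4 stands at 54% of its change in bond order, and C2-C4 stands at 34% of its change in bond order. Which motion carries the system over the top? The saddle point has a single imaginary frequency of 523i cm-1, and of the stretching of the two forming and breaking bonds in the imaginary mode, C5-C4 makes up 71%. The average over the pair is the next number to ask for: on average the two forming and breaking bonds stand at 44% of their change in bond order at the transition state. On the position of the transition state along the path, the blind forecast that the transition state would be early does not hold: this is a central transition state.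

What is left is the height of the climb, and before any energy its convention has to be clear: barriers are counted from the minimum at the reactant end of the path; unless something else is named they are given in electronic energy, in the gas phase, at ωB97M-V/def2-TZVP//B3LYP-D3(BJ)/def2-SVP. What does the whole step release? The calculation gives a reaction energy of -39.6 kcal/mol in electronic energy between the minima at the two ends of the path at ωB97M-V/def2-TZVP//B3LYP-D3(BJ)/def2-SVP in the gas phase. And what does it cost to reach the three-membered bridge? The calculation gives a barrier of 26.8 kcal/mol in electronic energy above the minimum at the reactant end of the path at ωB97M-V/def2-TZVP//B3LYP-D3(BJ)/def2-SVP in the gas phase. On that height, the blind forecast of 14.0 kcal/mol for the barrier in electronic energy above the minimum at the reactant end of the path at ωB97M-V/def2-TZVP//B3LYP-D3(BJ)/def2-SVP in the gas phase lies 12.8 kcal/mol under the calculated value.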